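`C[C:6](C)=[O+:7][O-:2].COC(=O)c1ccc([SH:8])cc1`

The bonds to account for, C6-S8, O2-H8 and S8-H8, can be read straight off the drawn reaction: `C[C:6](C)=[O+:7][O-:2].COC(=O)c1ccc([SH:8])cc1>>COC(=O)c1ccc([S:8][C:6](C)(C)[O:7][OH:2])cc1`. As drawn, from left to right, this step is an addition of the S-H bond of a single thiol molecule across a carbonyl oxide, computed in the gas phase.

On the left stand two molecules. The carbonyl oxide `C[C:6](C)=[O+:7][O-:2]` has a central oxygen between a carbon and a terminal oxygen: C6 carries two methyl groups and a double bond to O7, O7 carries a formal positive charge, and O2, the end atom, carries a formal negative charge. The thiol `COC(=O)c1ccc([SH:8])cc1` is a benzene ring with two groups para to each other: a methyl ester on one side and the sulfur S8 on the other. S8 is bonded to a ring carbon and holds H8.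

On the right stands one molecule, `COC(=O)c1ccc([S:8][C:6](C)(C)[O:7][OH:2])cc1`. C6-S8 is a new bond, and it ties the carbon of the oxide to the sulfur of the thiol. S8-H8 is gone: H8 passes from S8 to O2, and O2-H8 is the other new bond. C6-O7 drops to a single bond. In the product S8 has two carbon neighbours, a ring carbon and C6. C6 has four single bonds: to its two methyl groups, to S8 and to O7. The formal charges of the left side are gone. O7 links C6 to O2, and O2 ends the chain with the former H8.

Each reaction energy is taken between the separate, relaxed molecules of the two sides; the energies are electronic, in the gas phase; the two levels differ in how the energy is computed, not in the structures: the geometries are those of B3LYP-D3(BJ)/def2-SVP. From M06-2X/def2-TZVP to ωB97M-V/def2-TZVP this step's reaction energy goes from -43.3 kcal/mol to -42.7 kcal/mol: the reaction energy shifts by +0.6 kcal/mol. Among the 92 steps counted for this class, the shift has a median of +0.9 kcal/mol, eight of ten from +0.7 kcal/mol to +1.2 kcal/mol; among those counted, this step lies under that span. On a further step of the class, the class's rule gives that step's reaction energy at ωB97M-V/def2-TZVP as the one at M06-2X/def2-TZVP plus 0.9 kcal/mol, usually to within 0.3 kcal/mol (how far that span reaches from its median); that margin is on the change of level alone. This step by the rule: -43.3 kcal/mol plus 0.9 kcal/mol comes to -42.4 kcal/mol; at ωB97M-V/def2-TZVP the calculation gives -42.7 kcal/mol; the two values lie 0.3 kcal/mol apart, inside the margin; taken over unchanged, the value at M06-2X/def2-TZVP would lie 0.6 kcal/mol from the one at ωB97M-V/def2-TZVP; since the margin is the span's longer side, a step beyond the end nearer the median can still lie inside it.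

How often such an estimate holds was counted on some computed cases of the class; for further cases it may hold less often.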